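What has to be made and broken in `[H]/N=[CH:1]/[C:7](=[N:8]/N)[NH2:5]>>N=[C:1]=[C:7]([NH:8]N)[NH2:5]`?

N8-H1 has to be made and C1-H1 has to be broken. In this step a hydrogen-nitrogen bond forms, a carbon-hydrogen bond breaks, a carbon-carbon single bond becomes a double bond and a carbon-nitrogen double bond becomes a single bond; the steps of its class, steps that start from one molecule, taken from two public data sets and computed anew, all share this pattern of bonds between the same elements. In the steps of one class the same bonds change and the same ones share an atom; the members have at most 8 non-hydrogen atoms.

The reactant is an open, uncharged molecule with two carbon atoms and four nitrogen atoms. At one end of its carbon pair stands C1, which bears H1 and a double bond to an imine nitrogen that carries a hydrogen of its own. C1 is joined by a single bond to C7. C7 bears the amino group at N5 and a double bond to N8, and N8 carries a second amino group through a nitrogen-nitrogen single bond. The atoms H1, C1, C7 and N8 form a stretch of four in that order, with H1 and N8 at its two ends and no bond between them. In the product, C1 bears no hydrogen and has two double bonds, one to the imine nitrogen and one to C7, which makes a cumulated nitrogen-carbon-carbon unit. N8 now bears the former H1, and it is joined to C7 by a single bond.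

Both barriers count from the minimum at the reactant end of the path, at B3LYP-D3(BJ)/def2-SVP in the gas phase, with geometries and harmonic frequencies of that level; in this class one molecule passes through the saddle point. Zero-point energy is what a molecule's vibrations keep at absolute zero; a barrier takes in its change from starting point to saddle point. A correction of -3.9 kcal/mol leads from this step's barrier of 61.9 kcal/mol in electronic energy to 58.0 kcal/mol with zero-point energy. 89 steps counted for the class: a median correction of -4.1 kcal/mol, four in five between -4.6 kcal/mol and -3.7 kcal/mol; this step's correction lies inside that range. To estimate a further step of this class, take 4.1 kcal/mol off its electronic barrier and expect to be within 0.5 kcal/mol, as for at least four in five counted steps. Checked on this step itself: 57.8 kcal/mol from the rule, 58.0 kcal/mol from the calculation, a distance of 0.2 kcal/mol, inside the margin.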